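Read as drawn, the azide `N#CC[N:9]=[N+:6]=[N-:2]` carries a cyanomethyl group on N9, while N6 holds the formal positive charge and the terminal N2 the negative one. Its partner `[CH2:4]=[CH:7][N+](=O)[O-]` is an alkene with a nitro group on C7 and an unsubstituted methylene end at C4. In the product `N#CC[N:9]1[CH2:4][C@@H:7]([N+](=O)[O-])[N:2]=[N:6]1` a ring has closed. N9-C4 forms, N2-C7 forms, and C4-C7 and N6-N9 each drop to a single bond. The labelled equation is `N#CC[N:9]=[N+:6]=[N-:2].O=[N+]([O-])[CH:7]=[CH2:4]>>N#CC[N:9]1[N:6]=[N:2][C@H:7]([N+](=O)[O-])[CH2:4]1`. At the saddle point the reacting atoms form a ring of five atoms. How high is the barrier of this step, and how does the answer depend on the kind of energy quoted and on the point from which it is counted?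

A convention comes before any value: energies are given in electronic energy at ωB97M-V/def2-TZVP//B3LYP-D3(BJ)/def2-SVP in the gas phase, unless something else is named, and a barrier is counted from the separated molecules. In that convention the calculation gives a barrier in electronic energy above the separated molecules at ωB97M-V/def2-TZVP//B3LYP-D3(BJ)/def2-SVP in the gas phase that comes to 15.5 kcal/mol.

The kind of energy is varied next, one correction at a time. With the vibrational ground state included, the same saddle point has a barrier in electronic energy with zero-point energy above the separated molecules at ωB97M-V/def2-TZVP//B3LYP-D3(BJ)/def2-SVP in the gas phase that comes to 16.9 kcal/mol. The thermal step that comes next yields a barrier in enthalpy above the separated molecules at ωB97M-V/def2-TZVP//B3LYP-D3(BJ)/def2-SVP in the gas phase that comes to 16.2 kcal/mol. The shift itself is available at the level of the geometry, where going from electronic energy to enthalpy at B3LYP-D3(BJ)/def2-SVP in the gas phase moves the barrier, counted from the separated molecules, by 0.7 kcal/mol, which counts as about the same. What does the free energy do to the picture? The computed result is a barrier in free energy (harmonic, 1 atm) above the separated molecules at ωB97M-V/def2-TZVP//B3LYP-D3(BJ)/def2-SVP in the gas phase that comes to 29.5 kcal/mol, and at the level of the geometry going from electronic energy to free energy (harmonic, 1 atm) at B3LYP-D3(BJ)/def2-SVP in the gas phase raises the barrier, counted from the separated molecules, by 13.9 kcal/mol.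

Soft vibrations can be handled in another way. In the treatment after Grimme, the entropy of each vibration is interpolated between that of a harmonic oscillator and that of a free rotor, leaning further toward the rotor the softer the vibration is, while zero-point energy and enthalpy remain harmonic. Treated in this way, the step shows a barrier in free energy (low modes after Grimme, 1 atm) above the separated molecules at ωB97M-V/def2-TZVP//B3LYP-D3(BJ)/def2-SVP in the gas phase that comes to 30.1 kcal/mol. The standard state is the remaining choice within this group. For the harmonic treatment the other standard state leads to a barrier in free energy (harmonic, 1 M) above the separated molecules at ωB97M-V/def2-TZVP//B3LYP-D3(BJ)/def2-SVP in the gas phase that comes to 27.6 kcal/mol, and for the treatment after Grimme to a barrier in free energy (low modes after Grimme, 1 M) above the separated molecules at ωB97M-V/def2-TZVP//B3LYP-D3(BJ)/def2-SVP in the gas phase that comes to 28.2 kcal/mol.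

From where is the barrier counted? The two partners form a complex ahead of the saddle point, and this complex is a second starting point. Counted from it, the optimised structures yield a barrier in electronic energy above the complex of the two partners at ωB97M-V/def2-TZVP//B3LYP-D3(BJ)/def2-SVP in the gas phase that comes to 20.6 kcal/mol. The free energy from the same zero is a barrier in free energy (harmonic, 1 M) above the complex of the two partners at ωB97M-V/def2-TZVP//B3LYP-D3(BJ)/def2-SVP in the gas phase that comes to 24.6 kcal/mol. How far apart do the two zeros lie at the level of the geometry? There, counted from the complex of the two partners the barrier in electronic energy at B3LYP-D3(BJ)/def2-SVP in the gas phase is 7.2 kcal/mol higher than counted from the separated molecules. One caution: in a basis of this size each partner borrows the other's basis functions once the two are close, which lowers the complex and the transition state by a few kcal/mol against the separated molecules (basis-set superposition).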